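The reactant side is a cyclobutane: one ring carbon carries a methyl and an amino group, and the ring carbon beside it carries a hydroxyl group. On the product side a cyclopropane hangs from a carbon that bears methyl, amino and hydroxyl groups. The labelled reaction is `C[C:1]1(N)[CH2:5]C[CH:7]1[OH:2]>>C[C:1](N)([OH:2])[CH:7]1C[CH2:5]1`. C7-C5 and C1-O2 form, while C1-C5 and C7-O2 break, and the reacting atoms make a ring of four atoms at the transition state.

In the order reactant end of the path, transition state, product end, the bonds that change have these Wiberg orders (IAO basis, at B3LYP-D3(BJ)/def2-SVP): C7-C5 0.01, 0.38, 0.98; C1-O2 0.03, 0.16, 0.92; C1-C5 0.97, 0.19, 0.01; C7-O2 1.02, 0.38, 0.02. C1-C5 is a bond of the cyclobutane ring, between the amino-bearing carbon and a ring methylene, whereas C1-O2 joins the hydroxyl oxygen to that same amino-bearing carbon; at the transition state C1-C5, which breaks, has gone through 81% of its change in bond order, the most among the bonds that form or break, and C1-O2, which forms, through 14%, the least. Over the bonds that form or break (C7-C5, C1-O2, C1-C5 and C7-O2) the synchronicity at the transition state comes to 0.69; at 1 all of them would have gone through the same share of their change in bond order.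

In e, and once more in the order reactant end of the path, transition state, product end, the labelled atoms bear these IAO charges, at B3LYP-D3(BJ)/def2-SVP: C5 -0.27, -0.45, -0.27; C1 0.12, 0.27, 0.33; O2 -0.54, -0.76, -0.56; C7 0.10, 0.01, -0.14. O2 is the hydroxyl oxygen, which exchanges one carbon neighbour for another, and C5 is the ring methylene that ends up in the cyclopropane; of the three places it is at the transition state that O2 is most negative: by 0.22 e against the reactant end of the path, by 0.20 e against the product end; of the three places it is at the transition state that C5 is most negative: by 0.18 e against the reactant end of the path, by 0.18 e against the product end. C1 is the quaternary carbon with the methyl and amino groups, and the largest shift toward positive charge among the labelled atoms on the way to the transition state is C1's: 0.15 e. Reactant end of the path, transition state, product end: in that order, the sum of the Wiberg orders of the changing bonds that end at one atom: O2 (C1-O2 and C7-O2): 1.05, 0.54, 0.94, the transition state's the lowest of the three; C5 (C7-C5 and C1-C5): 0.98, 0.57, 0.99, the transition state's the lowest of the three; C1 (C1-O2 and C1-C5): 1.00, 0.35, 0.93, the transition state's the lowest of the three. Where a labelled atom with two or more changing bonds is more negative at the transition state than at either end of the path, the sum of these bonds' orders is lowest at the transition state, by 0.10 or more against both ends, in 95 of every 100 such atoms in the steps computed for this set as this one was, neither lowest nor highest by that much in 5, and highest in 0; O2 belongs to the 95 with the lowest sum at the transition state; C5 belongs to the 95 with the lowest sum at the transition state. For this exchange of the hydroxyl group and the methylene between C1 and C7 the calculation yields a barrier in electronic energy above the minimum at the reactant end of the path at ωB97M-V/def2-TZVP//B3LYP-D3(BJ)/def2-SVP in the gas phase that comes to 85.1 kcal/mol.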